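The question is which numbers can be quoted as "the barrier" of the step `COC(=O)C1CCC[C:7](=[O+:8][O-:4])[CH2:1]CC1>>COC(=O)[C@@H]1CCC/[C:7]([O:8][OH:4])=[CH:1]\CC1`.

H1-O4 forms and H1-C1 breaks. C1-C7 gains double-bond character and C7-O8 drops to a single bond. The hydrogen H1 leaves C1, a ring carbon next to C7, and lands on O4, which is joined to C7 through O8. The ring of the reactant has eight atoms and carries the ester group. The step drawn here, read from left to right, is a 1,4-shift of a hydrogen from the syn alkyl group of a carbonyl oxide to its end oxygen. Hydrogen shifts across the eight-membered ring were not computed, so the 1,4-shift is not shown to be the fastest path of this carbonyl oxide.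

How high does the saddle point stand above the reactant? What becomes of that height on the way from bare electronic energy to free energy? From which minimum does the count start?

Start from the plain case: unless the sentence names something else, read every energy as electronic energy at ωB97M-V/def2-TZVP on geometries from B3LYP-D3(BJ)/def2-SVP in the gas phase and every barrier as measured from the reactant at its lowest located minimum. The calculation gives the step a barrier that comes to 18.1 kcal/mol above the reactant at its lowest located minimum, in electronic energy at ωB97M-V/def2-TZVP//B3LYP-D3(BJ)/def2-SVP in the gas phase.

With zero-point energy included, the step has a barrier that comes to 14.7 kcal/mol above the reactant at its lowest located minimum, in electronic energy with zero-point energy at ωB97M-V/def2-TZVP//B3LYP-D3(BJ)/def2-SVP in the gas phase. Alongside this, at B3LYP-D3(BJ)/def2-SVP in the gas phase, electronic energy with zero-point energy in place of electronic energy lowers the barrier, counted from the reactant at its lowest located minimum, by 3.4 kcal/mol.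

The enthalpy of activation is the enthalpy of the transition state minus that of the reactant, which puts zero-point and thermal energy on top of the electronic energy of each. Computed that way, the step shows a barrier that comes to 14.8 kcal/mol above the reactant at its lowest located minimum, in enthalpy at ωB97M-V/def2-TZVP//B3LYP-D3(BJ)/def2-SVP in the gas phase. Beside that value, at B3LYP-D3(BJ)/def2-SVP in the gas phase, enthalpy in place of electronic energy lowers the barrier, counted from the reactant at its lowest located minimum, by 3.3 kcal/mol.

Free energy comes next, and the computed value is a barrier that comes to 13.7 kcal/mol above the reactant at its lowest located minimum, in free energy (harmonic, 1 atm) at ωB97M-V/def2-TZVP//B3LYP-D3(BJ)/def2-SVP in the gas phase. Treating the low modes differently yields a barrier that comes to 14.1 kcal/mol above the reactant at its lowest located minimum, in free energy (low modes after Grimme, 1 atm) at ωB97M-V/def2-TZVP//B3LYP-D3(BJ)/def2-SVP in the gas phase.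

The remaining choice is the standard state. The harmonic treatment then yields a barrier that comes to 13.7 kcal/mol above the reactant at its lowest located minimum, in free energy (harmonic, 1 M) at ωB97M-V/def2-TZVP//B3LYP-D3(BJ)/def2-SVP in the gas phase. The low-mode treatment gives a barrier that comes to 14.1 kcal/mol above the reactant at its lowest located minimum, in free energy (low modes after Grimme, 1 M) at ωB97M-V/def2-TZVP//B3LYP-D3(BJ)/def2-SVP in the gas phase.

A second zero lies at the minimum at the reactant end of the path. Back in electronic energy, the count from there gives a barrier that comes to 14.7 kcal/mol above the minimum at the reactant end of the path, in electronic energy at ωB97M-V/def2-TZVP//B3LYP-D3(BJ)/def2-SVP in the gas phase.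

How does `COC(=O)[C@H]1CC/C=C(/OO)CCC1` stand against the reactant? The step has a reaction energy of -14.8 kcal/mol between the minima at the two ends of the path, in electronic energy at B3LYP-D3(BJ)/def2-SVP in the gas phase. The calculation finds a reaction energy of -16.9 kcal/mol between the minima at the two ends of the path, in electronic energy at ωB97M-V/def2-TZVP//B3LYP-D3(BJ)/def2-SVP in the gas phase.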